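`C[Si-:8](C)[S@H+:5]c1cccc(C(F)(F)F)c1`

Two bonds concern you in this step, Si8-H5 and S5-H5: `C[Si-:8](C)[S@H+:5]c1cccc(C(F)(F)F)c1>>C[SiH:8](C)[S:5]c1cccc(C(F)(F)F)c1`. The step drawn here, read from left to right, is a shift of a hydrogen from sulfur to silicon in the Lewis adduct of a silylene with a single thiol molecule, the second half of the insertion into the S-H bond, computed in the gas phase.

Read the left side with me. S5 holds H5, Si8 and a benzene ring bearing a trifluoromethyl group, and it carries a formal plus charge. Si8 holds two methyl groups and S5, and it carries a formal minus charge. What has to happen? Si8-H5 forms, S5-H5 breaks, and on the right both formal charges are gone. Si8 and S5 stay joined on both sides of the arrow, with H5 passing from one to the other.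

Where is H5 at the saddle point? Which of the two bonds has come further there? And how high is the climb?

Take the geometry. The drawn reactant has S5-H5 measuring 1.35 Å at the reactant end of the path. The transition state has Si8-H5 at 1.74 Å and S5-H5 at 1.56 Å at the transition state. In the product you find Si8-H5 measuring 1.49 Å at the product end of the path.

How far has each bond come? For that you need a measure: by bond order is meant the Wiberg bond order in the IAO basis, by charge the IAO charge, at B3LYP-D3(BJ)/def2-SVP. The calculation has an Si8-H5 bond order of 0.44 at the transition state and an S5-H5 bond order of 0.52. Put on a scale, Si8-H5 stands at 49% of its change in bond order, and S5-H5 stands at 48% of its change in bond order. Which one has come further, then? Si8-H5 and S5-H5 are about equally far along at the transition state. And where does that place the saddle point on the path? The transition state is central.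

Now look at those formal charges again. What do the computed charges do as H5 crosses? For Si8 the calculation has a charge of 0.31 e on Si8 at the reactant end of the path and a charge of 0.54 e on Si8 at the transition state. S5 carries a charge of 0.19 e on S5 at the reactant end of the path and a charge of -0.03 e on S5 at the transition state. H5 itself has a charge of 0.11 e on H5 at the reactant end of the path and a charge of 0.05 e on H5 at the transition state.

That leaves the energy. Note the convention: what follows is electronic energy with zero-point energy at ωB97M-V/def2-TZVP on geometries from B3LYP-D3(BJ)/def2-SVP in the gas phase, with each barrier counted from the minimum at the reactant end of the path, wherever nothing else is named. How high is the climb? The calculation gives an 8.0 kcal/mol barrier in electronic energy with zero-point energy above the minimum at the reactant end of the path at ωB97M-V/def2-TZVP//B3LYP-D3(BJ)/def2-SVP in the gas phase. And where does the step end? Computed from end to end, it closes with a reaction energy that comes to -58.1 kcal/mol in electronic energy with zero-point energy between the minima at the two ends of the path at ωB97M-V/def2-TZVP//B3LYP-D3(BJ)/def2-SVP in the gas phase.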